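Look first at what sits on the reacting atoms of `CC[N+:8](=[CH2:6])[O-:9].COC(=O)CC[C:5]#[CH:3]>>CC[N:8]1[CH2:6][C:5](CCC(=O)OC)=[CH:3][O:9]1`. An ethyl group sits on N8, which carries a positive formal charge, and O9 next to it carries a negative one. C6 is a bare methylene end. On the other partner, C3 is the terminal carbon and holds one hydrogen, while C5 bears a two-carbon chain that ends in the ester group.

As drawn, from left to right, this step is a 1,3-dipolar cycloaddition of a nitrone to an alkyne.

What has to change? Two bonds must form, C6-C5 and O9-C3, while C6-N8 drops to a single bond and C3-C5 drops from a triple to a double bond. The product ring holds five atoms: N8, C6, C5, C3 and O9.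

What barrier would you look for from the structures alone? The forecaster reasoned that the bare C6 should leave the dipole small and very reactive. It thought the ester too remote to conjugate with the triple bond. The forecaster argued that oxygen on the terminal carbon should cost somewhat more than the opposite orientation, but that the open nitrone carbon would keep that penalty in check. It expected the two forming sigma bonds to largely repay the two lost pi bonds. For the end of the path, the forecaster reasoned that trading the triple bond and the weak dipolar pi interactions for two new sigma bonds should be strongly exothermic.

Now to the calculation. Here the level is ωB97M-V/def2-TZVP//B3LYP-D3(BJ)/def2-SVP in the gas phase, energies are told in electronic energy and a barrier is measured from the separated molecules, save where something else is named.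

How high is the saddle point? The calculation finds a 14.2 kcal/mol barrier in electronic energy above the separated molecules at ωB97M-V/def2-TZVP//B3LYP-D3(BJ)/def2-SVP in the gas phase. The blind forecast of 16.0 kcal/mol for the barrier in electronic energy above the separated molecules at ωB97M-V/def2-TZVP//B3LYP-D3(BJ)/def2-SVP in the gas phase lies 1.8 kcal/mol over the calculated value and counts as a hit.

That is the bare electronic energy, so take the next kind. With zero-point energy in the count, you have a 15.8 kcal/mol barrier in electronic energy with zero-point energy above the separated molecules at ωB97M-V/def2-TZVP//B3LYP-D3(BJ)/def2-SVP in the gas phase.

The enthalpy of activation is the enthalpy of the saddle point minus that of the separated reactants, with zero-point and thermal energy of motion included. For this step you get a 15.1 kcal/mol barrier in enthalpy above the separated molecules at ωB97M-V/def2-TZVP//B3LYP-D3(BJ)/def2-SVP in the gas phase.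

And free energy? Here the climb comes out as a 28.7 kcal/mol barrier in free energy (harmonic, 1 atm) above the separated molecules at ωB97M-V/def2-TZVP//B3LYP-D3(BJ)/def2-SVP in the gas phase. The low modes after Grimme give a 29.5 kcal/mol barrier in free energy (low modes after Grimme, 1 atm) above the separated molecules at ωB97M-V/def2-TZVP//B3LYP-D3(BJ)/def2-SVP in the gas phase.

What does the standard state do? You then read a 26.8 kcal/mol barrier in free energy (harmonic, 1 M) above the separated molecules at ωB97M-V/def2-TZVP//B3LYP-D3(BJ)/def2-SVP in the gas phase. The low modes after Grimme in that state give a 27.6 kcal/mol barrier in free energy (low modes after Grimme, 1 M) above the separated molecules at ωB97M-V/def2-TZVP//B3LYP-D3(BJ)/def2-SVP in the gas phase.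

Where does the step lead? The path ends with a reaction energy that comes to -42.2 kcal/mol in electronic energy between the minima at the two ends of the path at ωB97M-V/def2-TZVP//B3LYP-D3(BJ)/def2-SVP in the gas phase. The geometry level gives a reaction energy that comes to -40.7 kcal/mol in electronic energy between the minima at the two ends of the path at B3LYP-D3(BJ)/def2-SVP in the gas phase. The separated molecules give a reaction energy that comes to -48.6 kcal/mol in electronic energy between the separate, relaxed molecules of the two sides at ωB97M-V/def2-TZVP//B3LYP-D3(BJ)/def2-SVP in the gas phase. The blind forecast of -45.0 kcal/mol for the reaction energy in electronic energy between the separate, relaxed molecules of the two sides at ωB97M-V/def2-TZVP//B3LYP-D3(BJ)/def2-SVP in the gas phase lies 3.6 kcal/mol over the calculated value.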